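Two groups stand at the reacting atoms of `C[C:1]#[N+:4][O-:9].CCN(C)[C:8]#[N:2]>>CCN(C)[c:8]1[o:9][n:4][c:1](C)[n:2]1`: a methyl group on C1 of the nitrile oxide, and on C8 of the nitrile a tertiary amino nitrogen that carries one methyl and one ethyl group. As drawn, from left to right, this step is a 1,3-dipolar cycloaddition of a nitrile oxide to a nitrile.

The nitrile oxide `C[C:1]#[N+:4][O-:9]` offers three reacting atoms in a chain. C1 is triply bonded to N4, N4 bears a formal positive charge, and O9, singly bonded to N4, bears a formal negative charge. The methyl group is the one carbon group on this chain; N4 and O9 carry no substituent. The nitrile `CCN(C)[C:8]#[N:2]` offers the two atoms of its cyano group. C8 is triply bonded to N2 and joined to the amino nitrogen, while N2 is a terminal atom with no substituent. The ethyl group and the second methyl group stand on the amino nitrogen, one atom away from C8, and neither is attached to a reacting atom.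

Two bonds form, each joining an end of the nitrile oxide to an end of the cyano group. C1-N2 forms between the methyl-bearing carbon and the terminal nitrogen. O9-C8 forms between the negatively charged oxygen and the amino-bearing carbon. C1-N4 drops to a double bond, and N2-C8 drops to a double bond. N4-O9 is drawn as a single bond on both sides of the arrow.

The product `CCN(C)[c:8]1[o:9][n:4][c:1](C)[n:2]1` is a ring of five atoms, read round as C8, O9, N4, C1 and N2. It bears no formal charges. C8 stands between O9 and N2 and carries the amino nitrogen with its methyl and ethyl groups. C1 stands between N4 and N2 and carries the methyl group. N2 links the two ring carbons, and N4 and O9 are bonded to each other in the ring.

The drawings give the two ends of the step and leave open how far C1-N2 and O9-C8 have come on the way between them. In the calculation, a path was followed from the saddle point down to both ends. At that saddle point the reacting atoms C1, N4, O9, C8 and N2 form a ring of five atoms.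

How far a bond has come means the share that it has made of its change in Wiberg bond order between the path's two ends; energies are electronic, at B3LYP-D3(BJ)/def2-SVP, in the gas phase, counted from the complex of the two partners. The step has a barrier of 19.9 kcal/mol and a reaction energy of -53.1 kcal/mol. The saddle point in numbers: C1-N2 2.04 Å (bond order 0.30) and O9-C8 2.36 Å (bond order 0.18). There the two forming bonds have come 20% of their way on the mean; in its class, 59 steps computed alike, the median is 21% and eight of ten lie between 19% and 23%: this step lies at the lower edge of that span, within a point of its end. Up to a reaction energy of -52.5 kcal/mol, their median, these steps make up the more downhill half, with saddle points at a median of 20%; the other half at 22%: in this class the bonds have come less far at the saddle points of the more downhill steps; this step is of the more downhill half. Three classes, computed alike and ordered by their median reaction energies, each with that median and, behind it, the median of how far the bonds have come at its saddle points: this step's class, 59 steps: -52.5 kcal/mol, 21%; a [2+2] cycloaddition of two ketenes to a 4-alkylidene beta-lactone (the diketene type), 251 steps: -30.7 kcal/mol, 33%; an electrocyclic ring opening of a cyclobutene, 210 steps: -9.5 kcal/mol, 45%. Eight of ten or more of the steps of this step's class keep within 2 points of its median; allow for as much on a next step of the class; less far the more downhill that next step is.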